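Reading the drawing first: `CC(C)(C)C=[C:3]=[O:4].O=[C:2]=[CH:8]Br>>CC(C)(C)/C=[C:3]1\[O:4][C:2](=O)[C@@H:8]1Br`. A tert-butyl group sits on the carbon next to C3, and that carbon also carries one hydrogen. C3 itself has one double bond to O4 and another to that same carbon. In the other molecule, C8 carries a bromine and a hydrogen, and C2 holds its own oxygen by a double bond. C8-C3 and C2-O4 are the new bonds. C8-C2 drops to a single bond, and C3-O4 drops to a single bond. The product has a four-membered ring with one oxygen in it, and the carbon-carbon double bond outside the ring stays in place.

The step drawn here, read from left to right, is a [2+2] cycloaddition of two ketenes to a 4-alkylidene beta-lactone (the diketene type).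

Geometry comes next: the saddle point and the minima on both sides were optimised at B3LYP-D3(BJ)/def2-SVP, and every other level here is a single point on those geometries. Open questions for these notes: how high is the barrier at each level, what is the reaction energy at each, and how far does each single point lie from the geometry's own level?

Convention for everything below: barriers are counted from the separated molecules; unless something else is named they are given in electronic energy, in the gas phase, at B3LYP-D3(BJ)/def2-SVP.

The geometry's own level gives a barrier of 17.1 kcal/mol in electronic energy above the separated molecules at B3LYP-D3(BJ)/def2-SVP in the gas phase. The first single point comes to a barrier of 20.9 kcal/mol in electronic energy above the separated molecules at B3LYP/6-31G(d)//B3LYP-D3(BJ)/def2-SVP in the gas phase. Changing the basis set on the geometry's own level yields a barrier of 18.1 kcal/mol in electronic energy above the separated molecules at B3LYP-D3(BJ)/def2-TZVP//B3LYP-D3(BJ)/def2-SVP in the gas phase. The third single point gives a barrier of 18.9 kcal/mol in electronic energy above the separated molecules at M06-2X/6-31G(d)//B3LYP-D3(BJ)/def2-SVP in the gas phase. The fourth comes to a barrier of 20.2 kcal/mol in electronic energy above the separated molecules at M06-2X/def2-TZVP//B3LYP-D3(BJ)/def2-SVP in the gas phase. The last one yields a barrier of 19.3 kcal/mol in electronic energy above the separated molecules at ωB97M-V/def2-TZVP//B3LYP-D3(BJ)/def2-SVP in the gas phase.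

Now the reaction energies, in the same order. For the step as drawn, the geometry's own level gives a -31.7 kcal/mol reaction energy in electronic energy between the separate, relaxed molecules of the two sides at B3LYP-D3(BJ)/def2-SVP in the gas phase. The first single point yields a -29.3 kcal/mol reaction energy in electronic energy between the separate, relaxed molecules of the two sides at B3LYP/6-31G(d)//B3LYP-D3(BJ)/def2-SVP in the gas phase. The second comes to a -25.7 kcal/mol reaction energy in electronic energy between the separate, relaxed molecules of the two sides at B3LYP-D3(BJ)/def2-TZVP//B3LYP-D3(BJ)/def2-SVP in the gas phase. The third gives a -36.7 kcal/mol reaction energy in electronic energy between the separate, relaxed molecules of the two sides at M06-2X/6-31G(d)//B3LYP-D3(BJ)/def2-SVP in the gas phase. The fourth yields a -29.7 kcal/mol reaction energy in electronic energy between the separate, relaxed molecules of the two sides at M06-2X/def2-TZVP//B3LYP-D3(BJ)/def2-SVP in the gas phase. The last one comes to a -31.5 kcal/mol reaction energy in electronic energy between the separate, relaxed molecules of the two sides at ωB97M-V/def2-TZVP//B3LYP-D3(BJ)/def2-SVP in the gas phase.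

Back to the saddle point: how far does each single point lie from the geometry's own level? First, set against B3LYP-D3(BJ)/def2-SVP, B3LYP/6-31G(d)//B3LYP-D3(BJ)/def2-SVP raises the barrier, counted from the separated molecules, by 3.8 kcal/mol, both in electronic energy in the gas phase. Second, set against B3LYP-D3(BJ)/def2-SVP, B3LYP-D3(BJ)/def2-TZVP//B3LYP-D3(BJ)/def2-SVP moves the barrier, counted from the separated molecules, by 1.0 kcal/mol, which counts as about the same, both in electronic energy in the gas phase. For the third, set against B3LYP-D3(BJ)/def2-SVP, M06-2X/6-31G(d)//B3LYP-D3(BJ)/def2-SVP raises the barrier, counted from the separated molecules, by 1.8 kcal/mol, both in electronic energy in the gas phase. For the fourth, set against B3LYP-D3(BJ)/def2-SVP, M06-2X/def2-TZVP//B3LYP-D3(BJ)/def2-SVP raises the barrier, counted from the separated molecules, by 3.1 kcal/mol, both in electronic energy in the gas phase. Finally, set against B3LYP-D3(BJ)/def2-SVP, ωB97M-V/def2-TZVP//B3LYP-D3(BJ)/def2-SVP raises the barrier, counted from the separated molecules, by 2.1 kcal/mol, both in electronic energy in the gas phase.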